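In `[BH3-:4][NH3+:7]` boron B4 and nitrogen N7 are bonded to each other, and each holds three hydrogens; H4 is one of those on B4, and H7 is one of those on N7. The drawing puts a formal negative charge on B4 and a formal positive charge on N7. In `C[C:6](=[O:5])CF` the carbonyl carbon C6 carries a methyl group and a fluoromethyl group, and its double bond runs to the oxygen O5. The fluorine stands one carbon away from C6. The step drawn here, read from left to right, is a transfer of two hydrogens from an amine borane to a carbonyl group.

Comparing the two sides of the drawing gives the bonds at stake. Two bonds form, H4-C6 and H7-O5, and two break, B4-H4 and H7-N7. C6-O5 drops to a single bond. The two hydrogens thus leave neighbouring atoms and arrive on neighbouring atoms. The other two hydrogens on boron and the other two on nitrogen stay where they are, and the methyl and fluoromethyl groups stay on C6. In `[BH2:4][NH2:7]` B4 and N7 remain bonded, each with two hydrogens, and the formal charges are gone. In `C[C@@H:6]([OH:5])CF` O5 carries the former H7 as a hydroxyl group and C6 carries the former H4; C6 has four different groups and is drawn as a stereocentre.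

The drawing leaves several matters open. How high is the barrier? Where along the path does the transition state lie? Do H7-N7 and H7-O5 change together or one after the other? And at the transition state, how do the bonds of H4 stand against those of H7?

Following the path from the reactant end calls for a convention. Unless something else is named, an energy here is an electronic energy at B3LYP-D3(BJ)/def2-SVP in the gas phase, and a barrier is counted from the complex of the two partners. By bond order is meant the Wiberg bond order in the IAO basis.

The four bonds to H4 and H7 are the ones to read along the climb: at 25% of the stretch of the path in which the bonds change the electronic energy at B3LYP-D3(BJ)/def2-SVP in the gas phase is 11.4 kcal/mol above the complex of the two partners, with H7-O5 at 1.51 Å (bond order 0.17), H4-C6 at 1.63 Å (0.20), H7-N7 at 1.07 Å (0.72), B4-H4 at 1.26 Å (0.73). The place of the transition state comes next. The transition state comes at 36% of the stretch of the path in which the bonds change. Judged by how far the bond changes have come, the transition state is early. The molecule at that point has the same four bonds to read: at 36% of the stretch of the path in which the bonds change the electronic energy at B3LYP-D3(BJ)/def2-SVP in the gas phase is 12.9 kcal/mol above the complex of the two partners, with H7-O5 at 1.35 Å (bond order 0.30), H4-C6 at 1.41 Å (0.39), H7-N7 at 1.15 Å (0.59), B4-H4 at 1.35 Å (0.54). The climb comes out as a barrier of 12.9 kcal/mol in electronic energy above the complex of the two partners at B3LYP-D3(BJ)/def2-SVP in the gas phase. Beside it stands a barrier of 15.5 kcal/mol in electronic energy above the complex of the two partners at ωB97M-V/def2-TZVP//B3LYP-D3(BJ)/def2-SVP in the gas phase.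

For the whole set of changing bonds, along the path the bonds change in one stage. For H7, which leaves N7 for O5, along the path H7-O5 and H7-N7 change together. H7-N7 is half changed at 43% of the stretch of the path in which the bonds change, and H7-O5 is half changed at 42% of that stretch. At the transition state, H7-O5 and H7-N7 are about equally far along. The bonds of H4 are the next to consider. At the transition state, B4-H4 and H4-C6 are about equally far along. B4-H4 is further along than H7-N7 at the transition state, and at the transition state, H7-O5 is less advanced than B4-H4.

Beyond the transition state the same bonds are read again, H4-C6 and H7-O5 on the forming side, B4-H4 and H7-N7 on the breaking side: at 74% of the stretch of the path in which the bonds change the electronic energy at B3LYP-D3(BJ)/def2-SVP in the gas phase is 4.1 kcal/mol below the complex of the two partners, with H7-O5 at 0.98 Å (bond order 0.77), H4-C6 at 1.12 Å (0.81), H7-N7 at 1.78 Å (0.11), B4-H4 at 1.70 Å (0.12). The point at 74% of that stretch is not the path's end: its energy stands 7.6 kcal/mol above the minimum at the product end of the path. The step has a -11.7 kcal/mol reaction energy in electronic energy between the minima at the two ends of the path at B3LYP-D3(BJ)/def2-SVP in the gas phase.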